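Read as drawn, the two reactants `C[C:7](C)([C:9]#N)[C:1](=O)[NH:8]N` and `C[C:7](C)([C:9]#N)[C:1](=O)[NH:8]O` share one skeleton. C7 is a quaternary carbon that carries two methyl groups, the cyano carbon C9 and the carbonyl carbon C1, and C1 is joined in turn to N8. The single change sits on N8 itself: an amino group in one member, a hydroxy group in the other. N8 is a reacting atom, as the labelled reaction `C[C:7](C)([C:9]#N)[C:1](=O)[NH:8]N>>C[C:7](C)=[C:1]=O.N#[C:9][NH:8]N` makes plain. N8-C9 forms, while C7-C9 breaks and N8-C1 breaks. The fragments are `C[C:7](C)=[C:1]=O`, common to both members, and either `N#[C:9][NH:8]N` or `N#[C:9][NH:8]O`. The reacting atoms N8, C1, C7 and C9 close a ring of four atoms at the transition state.

From the structures alone, the forecaster reasoned that the height of the barrier should depend on how readily N8 can push electron density toward the cyano carbon. It reasoned that the lone pair of a neighbouring amino group would repel the lone pair on N8 and make that atom the better nucleophile. The oxygen of the hydroxy group was thought to pull density away from N8, which should leave it less willing to bond to C9. The forecaster judged that the loosening of the acyl bond would not discriminate between the two, since the departing ketene was expected to behave alike in both. The forecaster therefore expected the amino member to have the lower barrier, by a clear margin.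

For all energies that follow, barriers are counted from the minimum at the reactant end of the path; unless something else is named they are given in electronic energy, in the gas phase, at ωB97M-V/def2-TZVP//B3LYP-D3(BJ)/def2-SVP. As to which member comes out below the other, the blind forecast that the amino member would have the lower barrier does not hold: the barrier in electronic energy above the minimum at the reactant end of the path at ωB97M-V/def2-TZVP//B3LYP-D3(BJ)/def2-SVP in the gas phase for the amino member, 86.5 kcal/mol, is higher than that for the hydroxy member, 85.1 kcal/mol. On the size of the separation, the blind forecast of 3.0 kcal/mol for the gap by which the amino member would lie below the other, both barriers taken in electronic energy above the minimum at the reactant end of the path at ωB97M-V/def2-TZVP//B3LYP-D3(BJ)/def2-SVP in the gas phase, came out 4.4 kcal/mol too large. Going from one member to the other, the barrier in electronic energy above the minimum at the reactant end of the path at ωB97M-V/def2-TZVP//B3LYP-D3(BJ)/def2-SVP in the gas phase of the hydroxy member lies 1.4 kcal/mol below that of the amino member.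

The transition states are taken next, bond by bond, and here bond orders are Wiberg bond orders in the IAO basis, at B3LYP-D3(BJ)/def2-SVP. The bond that N8 makes comes up at once. In the calculation, N8-C9 is further along than C7-C9 at the transition state of the amino member, and at the transition state of the hydroxy member, N8-C9 is further along than C7-C9. The bond that N8 gives up is set beside it: N8-C1 and N8-C9 are about equally far along at the transition state of the amino member, and N8-C1 and N8-C9 are about equally far along at the transition state of the hydroxy member. Along the path, the transition state is central in both members. Set side by side, the two members are about the same in the mean share of their change in bond order that the three forming and breaking bonds have made, the share of its change in bond order that N8-C9 has made, the share of its change in bond order that C7-C9 has made, the share of its change in bond order that N8-C1 has made and the synchronicity, all at the transition state. At the far end of the step, the reaction energy in electronic energy between the minima at the two ends of the path at ωB97M-V/def2-TZVP//B3LYP-D3(BJ)/def2-SVP in the gas phase for the amino member, 43.1 kcal/mol, and that for the hydroxy member, 43.5 kcal/mol, are about the same. The geometries' own level can be consulted as well, where the optimised structures show an 85.4 kcal/mol barrier in electronic energy above the minimum at the reactant end of the path at B3LYP-D3(BJ)/def2-SVP in the gas phase for the amino member and an 83.1 kcal/mol barrier in electronic energy above the minimum at the reactant end of the path at B3LYP-D3(BJ)/def2-SVP in the gas phase for the hydroxy member.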